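Which groups sit on or next to the reacting atoms? The step as drawn is `N#CC[N:8]=[N+:5]=[N-:6].C1CC1[C:4]#[CH:3]>>N#CC[n:8]1[n:5][n:6][c:4](C2CC2)[cH:3]1`. As drawn, from left to right, this step is a 1,3-dipolar cycloaddition of an azide to an alkyne.

What does the azide bring? It is a chain of three nitrogens, N8, N5 and N6, with the formal positive charge on N5 and the formal negative charge on N6. N8 carries a methylene group, and the methylene carbon carries the cyano group.

What does the alkyne bring? Its triple bond joins C3 and C4. C3 is the terminal carbon and bears one hydrogen. C4 bears a cyclopropyl ring, attached through one ring carbon.

What stands on the product side? One molecule stands there, built around a five-membered ring of three nitrogens and two carbons, in the order N8, N5, N6, C4, C3.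

Which bonds are new, and which are gone? Two bonds form, one at each end of the azide chain: N8-C3 joins N8 to the carbon with the hydrogen, and N6-C4 joins N6 to the carbon with the cyclopropyl ring. The triple bond between C3 and C4 is gone from the product side, and so are the formal charges on N5 and N6.

The energies are electronic, in the gas phase; one set of geometries, optimised at B3LYP-D3(BJ)/def2-SVP, serves both levels; a reaction energy is the difference between the separate, relaxed molecules of the two sides.

From B3LYP/def2-SVP to B3LYP-D3(BJ)/def2-SVP this step's reaction energy goes from -69.8 kcal/mol to -75.1 kcal/mol: the reaction energy shifts by -5.3 kcal/mol.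

In this class, with 427 steps counted, the shift has its median at -6.7 kcal/mol; -8.2 kcal/mol to -5.3 kcal/mol holds eight of ten; among those counted, this step lies at the upper end of that span.

On a further step of the class, its reaction energy at B3LYP/def2-SVP less 6.7 kcal/mol stands for the one at B3LYP-D3(BJ)/def2-SVP; the margin is 1.5 kcal/mol (how far the span above reaches from its median); the margin is on the shift between the two levels alone, not on how accurate either level is.

On this step: -69.8 kcal/mol less 6.7 kcal/mol gives -76.5 kcal/mol; the calculation at B3LYP-D3(BJ)/def2-SVP has -75.1 kcal/mol; 1.4 kcal/mol apart, inside the margin.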